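`FC(F)(F)c1ccc(S[C:7]([O:8][CH2:2][CH:6]=[CH2:3])=[S:9])cc1`

Bonds to make and break: S9-C3 has to form and O8-C2 has to break, in `FC(F)(F)c1ccc(S[C:7]([O:8][CH2:2][CH:6]=[CH2:3])=[S:9])cc1>>FC(F)(F)c1ccc(S[C:7](=[O:8])[S:9][CH2:3][CH:6]=[CH2:2])cc1`. The step drawn here, read from left to right, is a concerted [3,3] rearrangement of an O-allylic thiono compound to the S-allylic thiolo compound. The reactant, `[CH2:3]=[CH:6][CH2:2][O:8][C:7](=[S:9])Sc1ccc(C(F)(F)F)cc1`, is built around one carbon, C7. C7 carries O8 by a single bond, S9 by a double bond, and a further, unlabelled sulfur by a single bond. That unlabelled sulfur is bonded to a benzene ring, and the trifluoromethyl group stands para to it on that ring. S9 is a terminal atom in the reactant, bonded to C7 alone. O8 carries the allyl chain: C2 is the methylene carbon bonded to O8, C6 is the middle carbon with its one hydrogen, and C3 is the terminal methylene carbon, joined to C6 by a double bond. The drawn orders of the bonds between these atoms shift in the same step. C7-O8 rises to a double bond. S9-C7 drops to a single bond. C2-C6 rises to a double bond. C6-C3 drops to a single bond. In the product, `[CH2:2]=[CH:6][CH2:3][S:9][C:7](=[O:8])Sc1ccc(C(F)(F)F)cc1`, S9 carries the allyl chain through C3, C2 is the terminal methylene carbon, and C7 holds O8 as a carbonyl oxygen between two sulfurs. In the calculation, the reacting atoms at the saddle point form a ring of six atoms, in a boat. Both barriers are electronic energies in the gas phase, counted from the reactant at its lowest located minimum, on geometries from B3LYP-D3(BJ)/def2-SVP. Between M06-2X/def2-TZVP and ωB97M-V/def2-TZVP this step's barrier moves by -1.4 kcal/mol: from 32.6 kcal/mol to 31.2 kcal/mol. For that change the class's median is -1.1 kcal/mol over 201 steps computed alike; eight of ten lie between -1.5 kcal/mol and -0.6 kcal/mol; this step lies inside that span. What carries over to a next step computed alike is the barrier at M06-2X/def2-TZVP plus the class's median, with an allowance of 0.5 kcal/mol, as an estimate of the barrier at ωB97M-V/def2-TZVP: of the steps counted, eight of ten or more bear that out. With nothing added this step's barriers at M06-2X/def2-TZVP and at ωB97M-V/def2-TZVP lie 1.4 kcal/mol apart; with the median added the sum reads 31.5 kcal/mol and misses by 0.3 kcal/mol: within the allowance. This step is one of the 201 steps counted.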